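Can you walk me through this step, and tell me how high its barrier is and how the bonds look at the transition state: `CC1C[C@@H](O)[C@]2([C@H](C(C)C)CC[C@@H]2[C@@:9]([O-:7])([NH+:11]2CCCC2)OCC(F)(F)F)CC=1.c1ccc[c:6]([nH:5]1)=[O:8]>>C(F)(F)(CO[C@:9]([C@@H]1[C@@]2([C@H](C(C)C)CC1)CC=C(C)C[C@H]2O)([OH:7])[N:11]1CCCC1)F.[OH:8][c:6]1[n:5]cccc1`?

The forecaster pictured the pyridone as a clamp across O7 and N11 and expected both protons to move in a single cyclic event. Before going on with that thought, read what is drawn. C9 carries O7 with a negative formal charge, N11 with a positive formal charge and H11, and the oxygen of a trifluoroethoxy group. The pyridone has H5 on N5 and O8 on C6. In the products the former H5 stands on O7 and the former H11 stands on O8. Two bonds break, N11-H11 and N5-H5, and two form, O7-H5 and H11-O8.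

The step is a proton relay through 2-pyridone that turns a zwitterionic tetrahedral adduct into the neutral form.

Now back to the forecaster's reasoning. The forecaster reasoned that separated charges on atoms bonded to the same carbon should be very unfavourable in the gas phase, and that removing them should make the step easy. It thought the trifluoroethoxy group on C9 should make the ammonium proton more acidic. The forecaster judged the pyrrolidine nitrogen to be a poor holder of its proton. It reasoned that the alkoxide O7 should be the strongest base present, so H5 should be largely on O7 at the saddle. It expected O8 then to pull H11 from N11. The forecaster concluded that the shift of H11 away from N11 should define the top of the barrier. It expected O7-H5 to be only slightly stretched beyond a normal hydroxyl length and N11-H11 to be moderately elongated. It also assumed that the heavy atoms should need to move very little. From all this it guessed a figure for the barrier.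

Now to the calculation.

The source of both geometries and energies is OrbMol v2 (a neural network potential). The measure is gas-phase electronic energy, from the minimum at the start of the path; in that minimum the molecules lie together as a single complex.

The computation shows a barrier of 5.1 kcal/mol. The blind forecast of 3.0 kcal/mol for the barrier lies 2.1 kcal/mol under the calculated value. The barrier starts from one conformer and arrangement of the partners, and a lower one is not ruled out.

Turn to the protons, and begin with H5. The reactant shows N5-H5 at 1.05 Å at the path's start. Beside it stands an N5-H5 distance of 1.37 Å in the transition structure. The bond forming on that proton comes with O7-H5 at 1.14 Å in the transition state. The forecast of 1.12 Å for O7-H5 is 0.02 Å shorter than the calculated value. For comparison, the optimised structure on the other side has O7-H5 of length 0.99 Å at the path's product end.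

What about the bond forming on H11? H11-O8 in the transition state, 1.47 Å, is longer than O7-H5, 1.14 Å. On the other side of the reaction, the computed structure carries H11-O8 at 1.00 Å in the path's last minimum.

How far have the bonds changed? The bond orders are of Wiberg's kind, by GFN2-xTB. For the proton H5, the picture holds O7-H5 with a bond order of 0.52 at the transition state and N5-H5 with a bond order of 0.34. For the proton H11, it holds H11-O8 with a bond order of 0.21. Among the bonds between heavy atoms stand C9-O7 with a bond order of 1.11 and O8-C6 with a bond order of 1.38.

That leaves the bond that holds H11 on N11. The reactant has N11-H11 measuring 1.04 Å at the start of the path. Set against it is an N11-H11 distance of 1.10 Å at the saddle point. The forecast of 1.20 Å for N11-H11 is 0.10 Å longer than the calculated value. The potential stands in for ωB97M-V in def2-TZVPD. A correction fitted to DFT on similar steps lowered the energy of the saddle point by three tenths of a kcal/mol. The electronic energies hold no zero-point energy, while a hydrogen moves in this step.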